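`CC[C@@:8]12O[C@@H:4]([CH:7]=[CH:6]1)[C:5](C(F)(F)F)=[C:1]2C(F)(F)F`

Bonds to break: C8-C1 and C4-C5, in `CC[C@@:8]12O[C@@H:4]([CH:7]=[CH:6]1)[C:5](C(F)(F)F)=[C:1]2C(F)(F)F>>CC[c:8]1o[cH:4][cH:7][cH:6]1.FC(F)(F)[C:5]#[C:1]C(F)(F)F`. The step drawn here, read from left to right, is a retro-Diels-Alder loss of an alkyne from a 7-oxanorbornadiene to a furan.

Left side, one molecule: a bicycle with C8 and C4 as its two bridgehead carbons. Three bridges join them: a single oxygen, the alkene carbons C6 and C7, and the alkene carbons C1 and C5. C8 is bonded to C6 and C1, and C4 to C7 and C5. Leaving out the oxygen, the carbons C8, C6, C7, C4, C5 and C1 make a six-membered ring. C8 carries an ethyl group and C4 a hydrogen; both are stereocentres as drawn. C1 and C5 each carry a trifluoromethyl group, while C6 and C7 each carry a hydrogen.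

Right side, two separate molecules. One is the furan, a five-membered ring of the oxygen, C8, C6, C7 and C4, with the ethyl group on C8 and a hydrogen on each of the other three carbons. It has no stereocentre. The other is the alkyne, with a trifluoromethyl group on each of its two carbons, C5 and C1.

Both broken bonds are drawn as single bonds, and together they cut the C1 and C5 bridge free at both ends. No bond appears between atoms that start unbonded. C5-C1 rises to a triple bond. With the furan written in alternating bonds, C8-C6 and C7-C4 each rise to a double bond, and C6-C7 drops to a single bond.

By reaction energy is meant the difference between the separate, relaxed molecules of the two sides; the energies are electronic, in the gas phase; the geometries come from B3LYP-D3(BJ)/def2-SVP and stay the same at both levels. The reaction energy of this step is 15.0 kcal/mol at B3LYP/def2-SVP, 25.5 kcal/mol at B3LYP-D3(BJ)/def2-SVP: a shift of +10.5 kcal/mol. Over 242 counted steps of this class, the shift has a median of +7.0 kcal/mol, eight of ten from +5.5 kcal/mol to +10.2 kcal/mol; this step is among those counted and lies over that span. On a further step of the class, add 7.0 kcal/mol to its reaction energy at B3LYP/def2-SVP to estimate the one at B3LYP-D3(BJ)/def2-SVP, with a margin of 3.2 kcal/mol, that span's farthest reach from its median; the margin is on the shift between the two levels alone, not on how accurate either level is. For this step the rule yields 15.0 kcal/mol plus 7.0 kcal/mol, that is 22.0 kcal/mol; the value computed at B3LYP-D3(BJ)/def2-SVP is 25.5 kcal/mol, 3.5 kcal/mol away, outside the margin.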